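I begin with the ring of atoms in which the bonds change, and for that I need the step as drawn: `C/[N+:5]([O-:9])=[CH:3]/C1CC1.C/[CH:6]=[CH:1]/CC#N>>C[N:5]1[O:9][C@@H:1](CC#N)[C@H:6](C)[C@@H:3]1C1CC1`. At the saddle point the reacting atoms C3, N5, O9, C1 and C6 form a ring of five atoms, and the transition state is exo.

I go round those atoms one at a time. C3 carries the cyclopropyl group and a double bond to N5. N5 carries a methyl group and a formal positive charge. O9 is bonded to N5 and carries a formal negative charge. In the other molecule, C6 carries a methyl group and C1 carries the cyanomethyl group, with a double bond between these two carbons.

The step drawn here, read from left to right, is a 1,3-dipolar cycloaddition of a nitrone to an alkene.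

Two bonds form: C3-C6 and O9-C1. C3-N5 drops to a single bond. C6-C1 drops to a single bond. The cyclopropyl group and the cyano group stay as drawn. The product carries no formal charges.

That settles the bonds, and I turn to the energy. I take the saddle point and the minima on both sides as optimised at B3LYP-D3(BJ)/def2-SVP. Every other level here is a single point on those geometries. Three questions are open. What does each change of level do to the barrier? How high is the barrier at each level? What does the reaction energy come to at each level?

One convention comes first: unless something else is named, barriers are counted from the separated molecules and given in electronic energy, in the gas phase, at B3LYP-D3(BJ)/def2-SVP.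

I make two moves, one at a time. In electronic energy in the gas phase, the change from B3LYP-D3(BJ)/def2-SVP to B3LYP-D3(BJ)/def2-TZVP//B3LYP-D3(BJ)/def2-SVP raises the barrier, counted from the separated molecules, by 6.7 kcal/mol. Now the second move. In electronic energy in the gas phase, the change from B3LYP-D3(BJ)/def2-SVP to PBE0-D3(BJ)/def2-TZVP//B3LYP-D3(BJ)/def2-SVP raises the barrier, counted from the separated molecules, by 4.9 kcal/mol.

I have both shifts. Now the barriers themselves, in the same order of levels, starting at the geometry's own level. With the saddle point and the minima on both sides kept as optimised at B3LYP-D3(BJ)/def2-SVP, the barrier in electronic energy above the separated molecules in the gas phase comes to 11.1 kcal/mol at B3LYP-D3(BJ)/def2-SVP, 17.8 kcal/mol at B3LYP-D3(BJ)/def2-TZVP and 16.0 kcal/mol at PBE0-D3(BJ)/def2-TZVP.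

The last question concerns the two ends of the step, and I keep the same order. I begin with a reaction energy that comes to -30.7 kcal/mol between the separate, relaxed molecules of the two sides, in electronic energy at B3LYP-D3(BJ)/def2-SVP in the gas phase. Next I write down a reaction energy that comes to -21.6 kcal/mol between the separate, relaxed molecules of the two sides, in electronic energy at B3LYP-D3(BJ)/def2-TZVP//B3LYP-D3(BJ)/def2-SVP in the gas phase. My final entry is a reaction energy that comes to -30.3 kcal/mol between the separate, relaxed molecules of the two sides, in electronic energy at PBE0-D3(BJ)/def2-TZVP//B3LYP-D3(BJ)/def2-SVP in the gas phase.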